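`Clc1ccc([C:6]#[N+:1][S-:4])cc1.OC[C:3]#[CH:2]>>OC[c:3]1[s:4][n:1][c:6](-c2ccc(Cl)cc2)[cH:2]1`

`Clc1ccc([C:6]#[N+:1][S-:4])cc1.C[C:3]#[CH:2]>>C[c:3]1[s:4][n:1][c:6](-c2ccc(Cl)cc2)[cH:2]1`

Read from left to right, both reactions drawn here are of one class: each is a 1,3-dipolar cycloaddition of a nitrile sulfide to an alkyne.

The single change: the carbon attached to C3 of the alkyne carries a hydroxyl group in the hydroxymethyl member and a hydrogen in that spot in the methyl member. The alkyne is propargyl alcohol in the hydroxymethyl member and propyne in the methyl member. Both alkynes are terminal: C2 bears the hydrogen, C3 bears the varied group. The other partner is the same molecule in both, para-chlorophenyl nitrile sulfide. Its C6 carries the chlorophenyl ring and is triple-bonded to N1, N1 has the formal plus charge, and the terminal S4 has the formal minus charge.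

Two bonds form in both members: C6-C2 and S4-C3. Nothing is drawn as breaking. C6-N1 and C2-C3 are triple bonds on the left and ring bonds on the right. The varied group sits directly on C3, an atom that gains a bond, and stays outside the new ring. Each product is an isothiazole, a five-membered ring running S4, N1, C6, C2, C3. C6 keeps the chlorophenyl ring, C2 keeps its hydrogen, and C3, next to S4, holds the hydroxymethyl group or the methyl group.

The geometries come from the gas phase for both media; the kind of energy and the level stay the same throughout: electronic energy, at B3LYP-D3(BJ)/def2-SVP; which barrier is the lower is said only for gaps over 1.0 kcal/mol; either member's barrier starts from the separated molecules.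

In the gas phase the calculation gives 5.2 kcal/mol for the hydroxymethyl member and 7.8 kcal/mol for the methyl member: the two lie 2.6 kcal/mol apart, and the hydroxymethyl member has the lower barrier.

For the hydroxymethyl member the barrier in a conductor-like polarizable continuum model of acetonitrile is 7.7 kcal/mol, for the methyl member it is 10.5 kcal/mol; the gap is 2.8 kcal/mol, and the lower barrier is the hydroxymethyl member's.

The change from the gas phase to the conductor-like model of acetonitrile moves the hydroxymethyl member's barrier by +2.5 kcal/mol and the methyl member's by +2.7 kcal/mol; taken as the methyl member's barrier less the hydroxymethyl member's, the gap is +2.6 kcal/mol in the gas phase and +2.8 kcal/mol in the conductor-like model of acetonitrile, a move of 0.2 kcal/mol.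

Over 312 counted pairs, made of 247 reactions of this class, the same change of medium moves a barrier by 2.4 kcal/mol in the median and a pair's gap by 0.2 kcal/mol, sizes without sign; eight of ten gaps move by 0.6 kcal/mol or less; where the gap is called in the gas phase, in 99 pairs, the order holds in the conductor-like model of acetonitrile in 75, turns in none and is too close to call in 24; this pair is one of those counted.

When a further pair of the class is taken up, take the gap in the gas phase as the estimate of the gap in the conductor-like model of acetonitrile, usually to within 0.6 kcal/mol; a single barrier is another matter: its median move, 2.4 kcal/mol, is at least twice the gap's, 0.2 kcal/mol; what is counted is what the change of medium does to a pair's gap, not the error of the continuum model.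

This pair's gap moves by 0.2 kcal/mol, within the allowance of 0.6 kcal/mol; the hydroxymethyl member has the lower barrier in the gas phase and in the conductor-like model of acetonitrile alike: the order holds.

How often such an estimate holds was counted on some computed cases of the class; for further cases it may hold less often.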